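On the nitrile oxide `CC[C:8]#[N+:5][O-:2]`, an ethyl group sits on C8, C8 is triple-bonded to N5, and N5 carries O2, with a formal positive charge on N5 and a formal negative charge on O2. The partner `O=C1CC[CH:4]=[C:3]1Br` is a five-membered ring with its double bond between C4 and C3. C3 carries the bromine and is bonded to the carbonyl carbon. C4 carries a hydrogen and is bonded to a ring methylene.

Two ends meet two ends, and there are two ways to line them up. Path 1 gives `CC[C:8]1=[N:5][O:2][C@@:3]2(Br)C(=O)CC[C@@H:4]12`: C8-C4 forms and O2-C3 forms. Path 2 gives `CC[C:8]1=[N:5][O:2][C@H:4]2CCC(=O)[C@@:3]12Br`: C8-C3 forms and O2-C4 forms. On either path, C8-N5 drops to a double bond in the drawn product. The bond between C3 and C4 drops to a single bond, and it ends up shared by the old ring and the new one.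

The forecaster reasoned that the carbon end of the nitrile oxide would want an open approach to its partner. The forecaster judged that C4 would be that partner, being the only alkene carbon with a hydrogen. Bringing C8 and its ethyl group up to C3 should force two heavily substituted centres together, right beside the bromine. The forecaster argued that the small oxygen end would tolerate C3 far better. The forecaster expected that path 1 would have the lower barrier, and that the gap would come mainly from the cost of that meeting of C8 and C3 on path 2.

Unless something else is named, an energy here is an electronic energy at ωB97M-V/def2-TZVP on geometries from B3LYP-D3(BJ)/def2-SVP in the gas phase, and a barrier is counted from the separated molecules. The blind forecast that path 1 would have the lower barrier does not hold: the barrier in electronic energy above the separated molecules at ωB97M-V/def2-TZVP//B3LYP-D3(BJ)/def2-SVP in the gas phase on path 1, 14.3 kcal/mol, is higher than that on path 2, 9.0 kcal/mol. On the size of the gap, the blind forecast of 2.5 kcal/mol for the gap by which path 1 would lie below the other, both barriers taken in electronic energy above the separated molecules at ωB97M-V/def2-TZVP//B3LYP-D3(BJ)/def2-SVP in the gas phase, came out 7.8 kcal/mol too large.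

Now the transition states themselves. In both, the reacting atoms form a ring of five atoms. Bond orders are Wiberg bond orders in the IAO basis and charges are IAO charges, at B3LYP-D3(BJ)/def2-SVP. The transition state is early in both paths.

Start with the two new bonds of path 1. C8-C4 stands at 36% of its change in bond order at the transition state of path 1, and O2-C3 stands at 17% of its change in bond order. C8-C4 is further along than O2-C3 at the transition state of path 1.

Next, the same two questions for path 2. C8-C3 stands at 29% of its change in bond order at the transition state of path 2, and O2-C4 stands at 34% of its change in bond order. At the transition state of path 2, O2-C4 and C8-C3 are about equally far along.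

Back to the energies of the fork. The barrier in electronic energy above the separated molecules at ωB97M-V/def2-TZVP//B3LYP-D3(BJ)/def2-SVP in the gas phase of path 2 lies 5.3 kcal/mol below that of path 1, and path 2 is favoured over path 1, of the paths computed. For the same pair of saddle points, the barrier in electronic energy above the separated molecules at B3LYP-D3(BJ)/def2-SVP in the gas phase on path 1, 8.6 kcal/mol, is higher than that on path 2, 4.9 kcal/mol. Past the saddle points come the two products, and the reaction energy in electronic energy between the separate, relaxed molecules of the two sides at ωB97M-V/def2-TZVP//B3LYP-D3(BJ)/def2-SVP in the gas phase on path 1, -43.5 kcal/mol, is higher than that on path 2, -45.6 kcal/mol.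

The charges at the saddle points come next, atom by atom, beginning with the oxygen end. The charge on O2 at the transition state of path 1, -0.30 e, and that at the transition state of path 2, -0.32 e, are about the same. Then the two alkene carbons. Path 1 has C4 with a charge of -0.13 e at the transition state of path 1, beside C3 with a charge of -0.12 e. Path 2 has C3 with a charge of -0.16 e at the transition state of path 2, beside C4 with a charge of -0.05 e. That leaves the carbon carrying the ethyl group. The charge on C8 at the transition state of path 2, 0.08 e, is more positive than that at the transition state of path 1, 0.03 e.

And the charge on C8 at the transition state: does it go along with the barrier?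

In this pair the lower barrier in electronic energy above the separated molecules at ωB97M-V/def2-TZVP//B3LYP-D3(BJ)/def2-SVP in the gas phase goes with the more positive charge on C8 at the transition state.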